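`CC(C)(C)c1cc[n:4]cc1.C#C[CH2:7][Br:9]`

Notes to self, for the next time I look at this step. On one side there is N4, the ring nitrogen, with no substituent of its own; the tert-butyl group stands on the ring carbon across from it. On the other side there is C7, a methylene carbon that carries Br9 and sits next to the alkyne. The reaction as drawn is `CC(C)(C)c1cc[n:4]cc1.C#C[CH2:7][Br:9]>>C#C[CH2:7][n+:4]1ccc(C(C)(C)C)cc1.[Br-:9]`. The step drawn here, read from left to right, is a Menshutkin-type alkylation of an azine at nitrogen by an alkyl halide. N4-C7 forms and C7-Br9 breaks, which leaves a positive charge on the ring nitrogen and a free bromide.

What should the structures alone suggest? The forecaster reasoned that charge would separate along the path and that the polar medium would stabilize the emerging ions. It thought that the tert-butyl group would raise the nucleophilicity of N4 slightly. It also argued that the alkyne would stabilize the partly bonded carbon at the transition state, much as an allylic site would. Bromide should be a good leaving group. The forecaster expected the two bond changes to be tightly coupled, with one smooth passage through a single saddle and no intermediate. It reasoned that C7-Br9 would change before N4-C7, since breaking the polarizable bond to bromine should be easier than building full bonding to nitrogen. The forecaster judged that the transition state would be central.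

Now for the calculation. What follows is electronic energy at B3LYP-D3(BJ)/ma-def2-SVP (with p functions on hydrogen) in a conductor-like polarizable continuum model of acetonitrile wherever nothing else is named, with each barrier counted from the complex of the two partners; the geometries were optimised in that medium too. By bond order is meant the Wiberg bond order in the IAO basis.

Looking at N4-C7 and C7-Br9, at 27% of the stretch of the path in which the bonds change the electronic energy at B3LYP-D3(BJ)/ma-def2-SVP (with p functions on hydrogen) in a conductor-like polarizable continuum model of acetonitrile is 7.9 kcal/mol above the complex of the two partners, with N4-C7 at 2.39 Å (bond order 0.15), C7-Br9 at 2.33 Å (0.64).

Where does the transition state lie? The transition state comes at 41% of the stretch of the path in which the bonds change. The blind forecast that the transition state would be central does not hold: judged by how far the bond changes have come at the transition state, 39% on average (under 40% early, over 60% late), the transition state is early; the per cent of the stretch says where it lies on the way, which is another measure.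

How high is the saddle point? The calculation finds a barrier of 16.7 kcal/mol in electronic energy above the complex of the two partners at ωB97M-V/def2-TZVP//B3LYP-D3(BJ)/ma-def2-SVP (with p functions on hydrogen) in a conductor-like polarizable continuum model of acetonitrile. The path itself carries a barrier of 9.4 kcal/mol in electronic energy above the complex of the two partners at B3LYP-D3(BJ)/ma-def2-SVP (with p functions on hydrogen) in a conductor-like polarizable continuum model of acetonitrile. The blind forecast of 17.0 kcal/mol for the barrier in electronic energy above the complex of the two partners at B3LYP-D3(BJ)/ma-def2-SVP (with p functions on hydrogen) in a conductor-like polarizable continuum model of acetonitrile lies 7.6 kcal/mol over the calculated value.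

The blind forecast that the path would run in one stage holds: the path runs in one stage. Turning to the sequence, the forecast that C7-Br9 would change before N4-C7 along the path has the numbers leaning in its favour: the bond orders put C7-Br9 ahead, though the lead is not wide enough on every measure for a firm call.

Again on N4, C7 and Br9, at 51% of the stretch of the path in which the bonds change the electronic energy at B3LYP-D3(BJ)/ma-def2-SVP (with p functions on hydrogen) in a conductor-like polarizable continuum model of acetonitrile is 8.5 kcal/mol above the complex of the two partners, with N4-C7 at 2.14 Å (bond order 0.38), C7-Br9 at 2.59 Å (0.35). At 51% of that stretch the path is not yet at its end: the energy there lies 33.9 kcal/mol above the minimum at the product end of the path. The calculation gives a reaction energy in electronic energy between the minima at the two ends of the path at B3LYP-D3(BJ)/ma-def2-SVP (with p functions on hydrogen) in a conductor-like polarizable continuum model of acetonitrile that comes to -25.4 kcal/mol.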